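Let us put on the board what the forecaster could see: the two reactants, `C[C:8]#[N:9]` and `O=[C:4]=[CH:2][CH3:5]`, the single product `C/[C:8](=[N:9]/[H])[CH:2]1[C:4](=O)[CH2:5]1`, the list of bonds that change, and the level and medium. It could see no number of the calculation.

We read the drawings ourselves. In the reactants H5 sits on C5, and the two molecules share no bond. In the product, C8-C2 is a new bond between the two partners, C4-C5 closes a ring of three carbons, C5-H5 is lost, and N9-H5 is a new bond on the nitrogen. The reacting atoms C2, C4, C5, H5, N9 and C8 make a ring of six at the saddle point.

Now the forecast. The forecaster reasoned that both reactants are stable molecules and that neither is activated for this change. It thought the hydrogen on C5 would be reluctant to leave and that the nitrogen would be a poor acceptor for it. The forecaster judged the three-membered ketone of the product to be a high-energy species, and it reasoned that trading a triple bond for a double bond would cost as well. It therefore expected a product side well above the reactants, with a transition state that should be late. From that lateness the barrier was expected to be very large. The forecaster inferred that the ring-closing contact should be short at the saddle point. The bond to hydrogen was expected to be clearly stretched but not broken, so that the hydrogen could reach the nitrogen.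

We turn to the geometry. The calculation gives, at the saddle point, 2.27 Å for C4-C5 and 1.21 Å for N9-H5 and 1.74 Å for C8-C2 and 1.55 Å for C5-H5 at the transition state.

For the bonding we need a convention: bond orders are Wiberg bond orders in the IAO basis and charges are IAO charges, at B3LYP-D3(BJ)/def2-SVP on the data set's geometries. The calculation gives C8-C2 with a bond order of 0.63 at the transition state and N9-H5 with a bond order of 0.57. Beside them stand C5-H5 with a bond order of 0.34 and C4-C5 with a bond order of 0.26. On how far each has come: C8-C2 has made 65% of its change in bond order, and C5-H5 has made 65% of its change in bond order. On the other two: N9-H5 has made 62% of its change in bond order, and C4-C5 has made 25% of its change in bond order. On the four as a group: the four forming and breaking bonds have made 54% of their change in bond order on average. On the ring closure and the bond to hydrogen: at the transition state, C4-C5 is less advanced than C5-H5.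

Next we ask how high the saddle point lies. Our convention: barriers are counted from the separate reactants, each as the data set optimised it on its own; unless something else is named they are given in electronic energy, in the gas phase, at B3LYP-D3/TZVP. The saddle point and the energies, at B3LYP-D3/TZVP, come from the RGD1 data set, which assigned the saddle point to this reaction with a trained classifier and reports no path followed from it at a DFT level; ours, on the data set's geometries, are the bond orders and charges, at B3LYP-D3(BJ)/def2-SVP. The calculation gives a barrier in electronic energy at B3LYP-D3/TZVP in the gas phase (above the separate reactants, each as the data set optimised it on its own) that comes to 61.0 kcal/mol. For the two sides it gives a reaction energy in electronic energy at B3LYP-D3/TZVP in the gas phase (between the molecules of the two sides, each as the data set optimised it on its own) that comes to 15.0 kcal/mol. For the way back it gives a reverse barrier of 46.0 kcal/mol in electronic energy at B3LYP-D3/TZVP in the gas phase (above the product as the data set optimised it on its own).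

Now we go through the items one by one. On the barrier: the blind forecast of 72.0 kcal/mol for the barrier in electronic energy at B3LYP-D3/TZVP in the gas phase (above the separate reactants, each as the data set optimised it on its own) was 11.0 kcal/mol too high. On the position of the transition state: the blind forecast that the transition state would be late does not hold: the transition state is central. On the ring-closing distance: the blind forecast of 2.05 Å for C4-C5 at the transition state was 0.22 Å too short. On the bond to hydrogen: the forecast of 1.40 Å for C5-H5 was 0.15 Å too short, which counts as a hit.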